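The bonds to make can be read straight off `CC[C:9]#[N+:7][CH2-:2].CN(C)[C:1]#[N:8]>>CC[C:9]1=[N:7][CH2:2][N:8]=[C:1]1N(C)C`: C9-C1 forms and C2-N8 forms. The left partner, `[CH2-:2][N+:7]#[C:9]CC`, has a methylene end at C2, with the formal negative charge there and the formal positive charge on N7, and the ethyl group sits on C9. The right partner, `CN(C)[C:1]#[N:8]`, is a cyano group, C1 and N8, with a dimethylamino group on C1. So C9 has to reach C1, and C2 has to reach N8. Nothing breaks outright as drawn: C1-N8 and N7-C9 are each a triple bond on the left and a double bond in `CC[C:9]1=[N:7][CH2:2][N:8]=[C:1]1N(C)C`. Count round the product: C9, N7, C2, N8, C1, then back to C9. That is a five-membered ring, with the ethyl group on C9 and the dimethylamino group on C1.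

As drawn, from left to right, this step is a 1,3-dipolar cycloaddition of a nitrile ylide to a nitrile.

For anyone planning to make this ring, the open questions are plain. How high is the barrier? How much energy does the closure release? And how far do those two numbers differ from one level of theory to another?

The saddle point and the minima on both sides were optimised at B3LYP-D3(BJ)/def2-SVP, and each other level below is a single point on those same structures. For the numbers that come next, energies are given in electronic energy at B3LYP-D3(BJ)/def2-SVP in the gas phase, unless something else is named, and a barrier is counted from the separated molecules. The calculation finds a 6.0 kcal/mol barrier in electronic energy above the separated molecules at B3LYP-D3(BJ)/def2-SVP in the gas phase. Going all the way to the ring, the step has a reaction energy of -68.7 kcal/mol in electronic energy between the separate, relaxed molecules of the two sides at B3LYP-D3(BJ)/def2-SVP in the gas phase.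

Next in line comes an 11.7 kcal/mol barrier in electronic energy above the separated molecules at B3LYP/def2-SVP//B3LYP-D3(BJ)/def2-SVP in the gas phase. For the closure to the ring, the same single point has a reaction energy of -62.2 kcal/mol in electronic energy between the separate, relaxed molecules of the two sides at B3LYP/def2-SVP//B3LYP-D3(BJ)/def2-SVP in the gas phase. Set against B3LYP-D3(BJ)/def2-SVP, B3LYP/def2-SVP//B3LYP-D3(BJ)/def2-SVP raises the barrier, counted from the separated molecules, by 5.7 kcal/mol, both in electronic energy in the gas phase.

A further single point puts the climb at a 7.6 kcal/mol barrier in electronic energy above the separated molecules at B3LYP-D3(BJ)/def2-TZVP//B3LYP-D3(BJ)/def2-SVP in the gas phase. The ring closure carries a reaction energy of -62.7 kcal/mol in electronic energy between the separate, relaxed molecules of the two sides at B3LYP-D3(BJ)/def2-TZVP//B3LYP-D3(BJ)/def2-SVP in the gas phase. Set against B3LYP-D3(BJ)/def2-SVP, B3LYP-D3(BJ)/def2-TZVP//B3LYP-D3(BJ)/def2-SVP raises the barrier, counted from the separated molecules, by 1.6 kcal/mol, both in electronic energy in the gas phase.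

Another single point on the same structures shows a 5.1 kcal/mol barrier in electronic energy above the separated molecules at PBE0-D3(BJ)/def2-SVP//B3LYP-D3(BJ)/def2-SVP in the gas phase. The ring lies at a reaction energy of -79.2 kcal/mol in electronic energy between the separate, relaxed molecules of the two sides at PBE0-D3(BJ)/def2-SVP//B3LYP-D3(BJ)/def2-SVP in the gas phase. Set against B3LYP-D3(BJ)/def2-SVP, PBE0-D3(BJ)/def2-SVP//B3LYP-D3(BJ)/def2-SVP moves the barrier, counted from the separated molecules, by 0.9 kcal/mol, which counts as about the same, both in electronic energy in the gas phase.

The final single point has the saddle point at a 9.6 kcal/mol barrier in electronic energy above the separated molecules at ωB97X-D/def2-TZVP//B3LYP-D3(BJ)/def2-SVP in the gas phase. The closed ring comes with a reaction energy of -71.1 kcal/mol in electronic energy between the separate, relaxed molecules of the two sides at ωB97X-D/def2-TZVP//B3LYP-D3(BJ)/def2-SVP in the gas phase. Set against B3LYP-D3(BJ)/def2-SVP, ωB97X-D/def2-TZVP//B3LYP-D3(BJ)/def2-SVP raises the barrier, counted from the separated molecules, by 3.6 kcal/mol, both in electronic energy in the gas phase.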